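In `CCC/C=C(\CCC)C1=C(c2ccccc2)[C@]2(N(c3ccccc3)[C:2](=[O:7])[O:4][C:5](C)(C)[CH3:9])CCC[C@@H]2C1>>CCC/C=C(\CCC)C1=C(c2ccccc2)[C@]2(N(c3ccccc3)[C:2]([OH:7])=[O:4])CCC[C@@H]2C1.C[C:5](C)=[CH2:9]`, O7-H9 has to form, while O4-C5 and C9-H9 have to break. Read left to right, the step is a loss of isobutene from a tert-butyl carbamate. Reading the drawing as a chemist planning the step, C2 is the carbonyl carbon of the carbamate. It carries O7 as its double-bonded oxygen, O4 as its single-bonded oxygen, and a nitrogen that bears a phenyl group and a ring carbon. O4 is joined to C5, the central carbon of the tert-butyl group. C5 carries C9, one of its three methyl groups, and H9 sits on C9. In the products, C2-O7 becomes single, C2-O4 turns into a double bond, and C5-C9 becomes double. The whole change stays within one chain of atoms, C9, C5, O4, C2 and O7, with H9 handed from one end of that chain to the other.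

That leaves plain questions. How long is each of the three bonds at the transition state? Which of the two breaking bonds has stretched more, and how close has H9 come to O7? The reactant has O4-C5 of length 1.46 Å at the reactant end and a C9-H9 distance of 1.09 Å at the path's start. The transition state has 1.36 Å for O7-H9 and 2.13 Å for O4-C5 and 1.28 Å for C9-H9. For the new bond, the calculation yields O7-H9 of length 0.98 Å at the product end.

Distances are one way to read this structure, and bond orders are another. In what follows, GFN2-xTB provided the bond orders, of Wiberg's kind. What do the six bonds look like in those terms at the transition state? The two breaking bonds stand at O4-C5 with a bond order of 0.23 in the transition state and C9-H9 with a bond order of 0.52. The forming bond stands at O7-H9 with a bond order of 0.31. Around C2 come C2-O7 with a bond order of 1.33 and C2-O4 with a bond order of 1.42. Between the two carbons of the leaving isobutene lies C5-C9 with a bond order of 1.36.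

How high is the climb, and where does the step finish? On to the energies: gas-phase free energy (low modes after Grimme, 298 K, 1 atm) is meant, measured from the starting minimum. The energies and structures come from OrbMol v2 (a neural network potential). The potential approximates ωB97M-V in def2-TZVPD. Each electronic energy includes a correction from a small network taught on like steps at the potential's target DFT level. The step needs a barrier of 36.7 kcal/mol. The balance of the step is a 7.8 kcal/mol reaction energy between the path's two minima, the products lying together as one complex. The barrier is that of a single starting conformer. The thermal terms stem from the potential without the correction.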